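What do the drawn structures say before any energy is asked for? The reactant `O[CH:4]1C[C:6](=[O:7])C1` is a ring of four carbon atoms. C4 carries a hydroxyl group and the hydrogen H4. Across the ring, with a methylene group on either side, stands the carbonyl carbon C6 with its oxygen O7. The product `O[C-:4]1C[C+:6]([OH:7])C1` keeps the four-membered carbon ring and both oxygen atoms, but H4 has changed its place. C4-H4 breaks. O7-H4 forms. C6-O7 drops to a single bond. As drawn, C4 then bears a negative formal charge and C6 a positive one, each with a hydroxyl group attached.

How does a hydrogen get from one corner of the ring to the oxygen on the opposite corner? At the saddle point the reacting atoms form a ring of five atoms. The geometries of that saddle point and of the minima on both sides were found at B3LYP-D3(BJ)/def2-SVP in the gas phase.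

A sceptic now has to ask what a barrier means here, and from where it is counted. The convention is this: unless something else is named, an energy here is an electronic energy at B3LYP-D3(BJ)/def2-SVP in the gas phase, and a barrier is counted from the minimum at the reactant end of the path.

How high is the climb, and where does the path end? The calculation gives an 87.5 kcal/mol barrier in electronic energy above the minimum at the reactant end of the path at B3LYP-D3(BJ)/def2-SVP in the gas phase. For the other end of the path it gives a reaction energy in electronic energy between the minima at the two ends of the path at B3LYP-D3(BJ)/def2-SVP in the gas phase that comes to 77.2 kcal/mol.

Does the number belong to the step, or to the level? What remains when the dispersion correction is left off the name and the basis set is kept? The single points then give an 87.5 kcal/mol barrier in electronic energy above the minimum at the reactant end of the path at B3LYP/def2-SVP//B3LYP-D3(BJ)/def2-SVP in the gas phase. Set against the geometry's own level, going from B3LYP-D3(BJ)/def2-SVP to B3LYP/def2-SVP//B3LYP-D3(BJ)/def2-SVP, in electronic energy in the gas phase, moves the barrier, counted from the minimum at the reactant end of the path, by 0.0 kcal/mol, which counts as about the same. The calculation also gives a reaction energy in electronic energy between the minima at the two ends of the path at B3LYP/def2-SVP//B3LYP-D3(BJ)/def2-SVP in the gas phase that comes to 77.2 kcal/mol.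

And what of a level that differs in both parts of its name? There the calculation gives an 87.0 kcal/mol barrier in electronic energy above the minimum at the reactant end of the path at M06-2X/def2-TZVP//B3LYP-D3(BJ)/def2-SVP in the gas phase. For the product end it gives a reaction energy in electronic energy between the minima at the two ends of the path at M06-2X/def2-TZVP//B3LYP-D3(BJ)/def2-SVP in the gas phase that comes to 79.3 kcal/mol. As for the barrier, going from B3LYP-D3(BJ)/def2-SVP to M06-2X/def2-TZVP//B3LYP-D3(BJ)/def2-SVP, in electronic energy in the gas phase, moves the barrier, counted from the minimum at the reactant end of the path, by 0.5 kcal/mol, which counts as about the same.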